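Two bonds have to be made in `N#CC[N:9]=[N+:7]=[N-:5].COC(=O)C[C:8]#[C:4]C>>COC(=O)C[c:8]1[n:9](CC#N)[n:7][n:5][c:4]1C`: N9-C8 and N5-C4. What has to be known about the partners? N9 is the nitrogen that bears the methylene group with the cyano group on it, and N5 is the terminal nitrogen of the chain. C8 carries the methylene group next to the ester group, and C4 carries the methyl group. The product is drawn with a five-membered ring. Its ring atoms are N9, N7, N5, C4 and C8.

As drawn, from left to right, this step is a 1,3-dipolar cycloaddition of an azide to an alkyne.

Where do the structures come from? The saddle point and the minima on both sides were optimised at B3LYP-D3(BJ)/def2-SVP in gas phase, and every other level named here is a single point on those structures. Three things remain open. How high is the barrier at each level? What separates the two ends of the path at each level? By how much, and in which direction, does each single point differ from the level of the geometry?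

Unless something else is named, an energy here is an electronic energy at B3LYP-D3(BJ)/def2-SVP in the gas phase and a barrier is counted from the complex of the two partners. The path to the saddle point carries a 20.8 kcal/mol barrier in electronic energy above the complex of the two partners at B3LYP-D3(BJ)/def2-SVP in the gas phase. Can that figure be quoted on its own? A sceptic asks for the next level, and the calculation brings a 21.1 kcal/mol barrier in electronic energy above the complex of the two partners at B3LYP/def2-SVP//B3LYP-D3(BJ)/def2-SVP in the gas phase. Then the basis set changes, and the path carries a 19.5 kcal/mol barrier in electronic energy above the complex of the two partners at B3LYP-D3(BJ)/6-31G(d)//B3LYP-D3(BJ)/def2-SVP in the gas phase. What of a functional with another name? A single point brings a 24.3 kcal/mol barrier in electronic energy above the complex of the two partners at ωB97X-D/def2-SVP//B3LYP-D3(BJ)/def2-SVP in the gas phase. With its second basis set, the calculation has a 25.0 kcal/mol barrier in electronic energy above the complex of the two partners at ωB97X-D/6-311+G(d,p)//B3LYP-D3(BJ)/def2-SVP in the gas phase.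

What lies between the two ends of the path? The calculation finds a reaction energy that comes to -66.8 kcal/mol in electronic energy between the minima at the two ends of the path at B3LYP-D3(BJ)/def2-SVP in the gas phase. The first single point brings a reaction energy that comes to -66.0 kcal/mol in electronic energy between the minima at the two ends of the path at B3LYP/def2-SVP//B3LYP-D3(BJ)/def2-SVP in the gas phase. Next comes a reaction energy that comes to -67.9 kcal/mol in electronic energy between the minima at the two ends of the path at B3LYP-D3(BJ)/6-31G(d)//B3LYP-D3(BJ)/def2-SVP in the gas phase. The third single point has a reaction energy that comes to -74.5 kcal/mol in electronic energy between the minima at the two ends of the path at ωB97X-D/def2-SVP//B3LYP-D3(BJ)/def2-SVP in the gas phase. The fourth brings a reaction energy that comes to -69.7 kcal/mol in electronic energy between the minima at the two ends of the path at ωB97X-D/6-311+G(d,p)//B3LYP-D3(BJ)/def2-SVP in the gas phase.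

One question is still open: how far does each barrier stand from the one at the level of the geometry, and in which direction? Taking the levels in the same order, set against B3LYP-D3(BJ)/def2-SVP, B3LYP/def2-SVP//B3LYP-D3(BJ)/def2-SVP moves the barrier, counted from the complex of the two partners, by 0.3 kcal/mol: the two values count as about the same; both barriers are in electronic energy in the gas phase. For the change of basis set, set against B3LYP-D3(BJ)/def2-SVP, B3LYP-D3(BJ)/6-31G(d)//B3LYP-D3(BJ)/def2-SVP lowers the barrier, counted from the complex of the two partners, by 1.3 kcal/mol; both barriers are in electronic energy in the gas phase. With the functional of the other name, set against B3LYP-D3(BJ)/def2-SVP, ωB97X-D/def2-SVP//B3LYP-D3(BJ)/def2-SVP raises the barrier, counted from the complex of the two partners, by 3.5 kcal/mol; both barriers are in electronic energy in the gas phase. Finally, set against B3LYP-D3(BJ)/def2-SVP, ωB97X-D/6-311+G(d,p)//B3LYP-D3(BJ)/def2-SVP raises the barrier, counted from the complex of the two partners, by 4.2 kcal/mol; both barriers are in electronic energy in the gas phase.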